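Student: What goes on, bond by bond, in this step: `C1CN(C(=O)[C:3](CN(C)C)=[CH2:1])C[C@@H]1n1c2ncnc(c2c(c1)-c1sc2c(cc(cc2c1)C)OC)N.C1C[CH:9]CCC1>>[CH:9]1([CH2:1][C:3](CN(C)C)C(=O)N2C[C@H](n3c4c(c(N)ncn4)c(-c4cc5cc(C)cc(OC)c5s4)c3)CC2)CCCCC1`?

Tutor: What does it take for C9 to bond to C1? Let us read the drawing slowly, with no numbers for now. The drawing shows an addition of a carbon radical to the methylene carbon of an alkene that bears a carbonyl group. C9 is the radical carbon of the six-membered ring in the cyclohexyl radical. C1 is the methylene end of the alkene in the substrate, and it carries two hydrogens. Its neighbour C3 carries two groups: the amide carbonyl, whose nitrogen belongs to a five-membered ring, and a methylene bearing the dimethylamino group.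

One bond forms, C1-C9, and no bond breaks. C1-C3 is a double bond in the substrate and falls to a single bond in the product. The product has its unpaired electron on C3, beside the carbonyl carbon.

That leaves three questions open. How long are C1-C9 and C1-C3 in the transition structure? How high is the barrier? Where does the step finish?

Take the geometry as pictures set side by side. The substrate has a C1-C3 separation of 1.33 Å at the reactant end. The transition state shows a C1-C9 separation of 2.34 Å at the saddle, beside C1-C3 of length 1.36 Å in the transition structure. The product shows C1-C9 measuring 1.55 Å at the path's product end, beside C1-C3 at 1.49 Å in the path's last minimum.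

Now to the energies: numbers mean gas-phase electronic energy, measured from the complex of both partners. The origin of the structures and energies is OrbMol v2, a neural network potential. This step faces a barrier that comes to 5.2 kcal/mol. The calculation closes the account with a -27.7 kcal/mol reaction energy from one end of the path to the other. The barrier starts from a single conformer and arrangement of the partners, and a lower one may exist. The potential approximates ωB97M-V with def2-TZVPD.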